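`C[C:6]([CH3:2])=[CH:5][N-:4][N+:10]#[C:7]c1ccc(C(F)(F)F)cc1`

Bonds H2-C7 and H2-C2 are the ones to make and break in `C[C:6]([CH3:2])=[CH:5][N-:4][N+:10]#[C:7]c1ccc(C(F)(F)F)cc1>>C[C:6](=[CH2:2])/[CH:5]=[N:4]\[N:10]=[CH:7]\c1ccc(C(F)(F)F)cc1`.

The step drawn here, read from left to right, is a [1,6] shift of hydrogen from a methyl group, cis to the dipole on the far carbon of the vinyl group, to the nitrile carbon of an N-vinyl nitrile imine, giving an azine. This shift is one of two rival steps of this nitrile imine, and this calculation does not show it to beat the other, ring closure to a 4H-pyrazole.

Left side: an overall neutral molecule with formal charges on two adjacent nitrogens, N10 positive and N4 negative, and with N10-C7 drawn as a triple bond. Right side: the azine, an isomer of the left side, with no formal charge anywhere. New on the product side is H2-C7. Gone is H2-C2. Note to self, keep the hydrogen count straight: C2 carries three hydrogens on the left, H2 among them, and two on the right, where it is a methylene end. C7 carries no hydrogen on the left and has the former H2 as its one hydrogen on the right. C2 is one of two methyl carbons on C6. At the other end of the shift, C7 bears a phenyl ring, with a trifluoromethyl group para to C7. Counting along the chain from the carbon that gives up H2 to the carbon that takes it: C2, C6, C5, N4, N10, C7, six atoms. The drawn bonds along that chain change as well. C2-C6 rises to a double bond, C6-C5 drops to a single bond, C5-N4 rises to a double bond, and N10-C7 goes from triple to double. The product is drawn with a set configuration at both C5-N4 and N10-C7.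

In this class one molecule becomes another; each reaction energy is the difference between the reactant and the product, each at its lowest located minimum: what the product side has, less what the reactant side has; the geometries, the harmonic frequencies and the energies all come from one level, B3LYP-D3(BJ)/def2-SVP in the gas phase; ideal gases, 1 atm for each species, 298.15 K: so the free energies are defined; the entropy term is the step's change of entropy times minus the temperature, and entropy that is lost gives that term a plus sign. This step's reaction energy: -20.0 kcal/mol in electronic energy, -18.2 kcal/mol in free energy; the correction is +1.8 kcal/mol. The number of molecules stays the same, so translation and nearly all rotation carry over: the entropy term alone comes to +1.3 kcal/mol; beside the entropy term stands +0.5 kcal/mol of zero-point energy and thermal enthalpy. Whatever the class, over 17,607 computed steps in which one molecule becomes another, the largest with 26 non-hydrogen atoms, the corrections have +0.1 kcal/mol as their median, and four in five of them lie from -1.6 kcal/mol to +3.1 kcal/mol; so the rule by the count of molecules reads, for a step of no known class: its electronic reaction energy unchanged, with 3.0 kcal/mol as the margin. In this one class 99 steps are counted: median correction +1.4 kcal/mol, four fifths of them between +0.6 kcal/mol and +2.5 kcal/mol; this step lies inside that range. With the class known, add 1.4 kcal/mol to a further step's electronic reaction energy to get the one in free energy, with a margin of 1.1 kcal/mol, which is that range's greatest distance from the median and holds at least four in five of the counted corrections; a margin here is on the correction alone, not on the reaction energy's own accuracy; the class's margin, 1.1 kcal/mol, is more than half of its median correction's 1.4 kcal/mol: the class's rule tells the sign of the correction rather than its size. On this step the rule by the count of molecules adds nothing: -20.0 kcal/mol against -18.2 kcal/mol computed, 1.8 kcal/mol apart, inside the count's margin of 3.0 kcal/mol. By the class's median, -20.0 kcal/mol plus 1.4 kcal/mol, the estimate for this step is -18.6 kcal/mol: a gap of 0.4 kcal/mol to the computed -18.2 kcal/mol, inside the class's margin of 1.1 kcal/mol; here the class's rule comes nearer. This step's electronic reaction energy is better taken from ωB97M-V/def2-TZVP, which on the same geometries gives -27.0 kcal/mol.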